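`CCS(=O)(=O)[N:2]=[S@@:6](C)[CH2:8][CH:1]=[CH2:5]`

Look first at what sits around the reacting atoms. S6 carries a methyl group and an allyl chain, joined through C8, and it is double-bonded to N2. N2 in turn carries the ethylsulfonyl group. Here is the step as drawn: `CCS(=O)(=O)[N:2]=[S@@:6](C)[CH2:8][CH:1]=[CH2:5]>>CCS(=O)(=O)[N:2]([CH2:5][CH:1]=[CH2:8])[S:6]C`.

The step drawn here, read from left to right, is a [2,3] rearrangement of an allyl sulfilimine to an N-allyl sulfenamide.

What has to change? C5-N2 forms and C8-S6 breaks, while C1-C8 rises to a double bond and C5-C1 and N2-S6 each drop to a single bond.

How high should the climb be? The forecaster pictured an early transition state with partial bonding at both ends. The forecaster reasoned that the carbon-sulfur bond being cleaved was weak. The sulfonyl group should also reduce the nucleophilicity of N2 and should raise the barrier somewhat.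

And where should the step end? The forecaster reasoned that swapping a weak allylic carbon-sulfur bond for a carbon-nitrogen bond would make the step clearly downhill. Loss of the ylide character should add to that.

Now you need a convention. Unless the sentence names something else, read every energy as electronic energy at ωB97M-V/def2-TZVP on geometries from B3LYP-D3(BJ)/def2-SVP in the gas phase and every barrier as measured from the reactant at its lowest located minimum.

So how high is the saddle point? The calculation arrives at a barrier of 25.9 kcal/mol at ωB97M-V/def2-TZVP//B3LYP-D3(BJ)/def2-SVP in the gas phase, in electronic energy, above the reactant at its lowest located minimum. The blind forecast of 22.0 kcal/mol for the barrier in electronic energy above the reactant at its lowest located minimum at ωB97M-V/def2-TZVP//B3LYP-D3(BJ)/def2-SVP in the gas phase lies 3.9 kcal/mol under the calculated value.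

Now change the kind of energy, starting from that bare electronic value. Your next stop is a barrier of 25.0 kcal/mol at ωB97M-V/def2-TZVP//B3LYP-D3(BJ)/def2-SVP in the gas phase, in electronic energy with zero-point energy, above the reactant at its lowest located minimum. Then comes a barrier of 24.7 kcal/mol at ωB97M-V/def2-TZVP//B3LYP-D3(BJ)/def2-SVP in the gas phase, in enthalpy, above the reactant at its lowest located minimum.

The free energy of activation is the difference in free energy between the transition state and the reactant, the quantity that enters the rate constant. With harmonic modes you find a barrier of 25.9 kcal/mol at ωB97M-V/def2-TZVP//B3LYP-D3(BJ)/def2-SVP in the gas phase, in free energy (harmonic, 1 atm), above the reactant at its lowest located minimum. The low modes get their own treatment in a barrier of 25.6 kcal/mol at ωB97M-V/def2-TZVP//B3LYP-D3(BJ)/def2-SVP in the gas phase, in free energy (low modes after Grimme, 1 atm), above the reactant at its lowest located minimum. Then you change the standard state. The harmonic route now has a barrier of 25.9 kcal/mol at ωB97M-V/def2-TZVP//B3LYP-D3(BJ)/def2-SVP in the gas phase, in free energy (harmonic, 1 M), above the reactant at its lowest located minimum. The route through the low modes has a barrier of 25.6 kcal/mol at ωB97M-V/def2-TZVP//B3LYP-D3(BJ)/def2-SVP in the gas phase, in free energy (low modes after Grimme, 1 M), above the reactant at its lowest located minimum.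

Where do you start counting? Every barrier so far starts from the reactant at its lowest located minimum, and the path has a starting point of its own. The calculation has a barrier of 25.9 kcal/mol at ωB97M-V/def2-TZVP//B3LYP-D3(BJ)/def2-SVP in the gas phase, in electronic energy, above the minimum at the reactant end of the path.

Where does the step lead? The calculation reports a reaction energy of -21.6 kcal/mol at B3LYP-D3(BJ)/def2-SVP in the gas phase, in electronic energy, between the minima at the two ends of the path. The path shows a reaction energy of -14.8 kcal/mol at ωB97M-V/def2-TZVP//B3LYP-D3(BJ)/def2-SVP in the gas phase, in electronic energy, between the minima at the two ends of the path. The step has a reaction energy of -16.4 kcal/mol at ωB97M-V/def2-TZVP//B3LYP-D3(BJ)/def2-SVP in the gas phase, in electronic energy, between the reactant and the product, each at its lowest located minimum. The blind forecast of -21.0 kcal/mol for the reaction energy in electronic energy between the reactant and the product, each at its lowest located minimum at ωB97M-V/def2-TZVP//B3LYP-D3(BJ)/def2-SVP in the gas phase lies 4.6 kcal/mol under the calculated value.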